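Trust nothing but the drawing at the outset: `C/[C:7](C(=O)C(F)(F)F)=[S+:2]\[O-:8].CS[CH:4]=[CH2:3]>>CS[C@H:4]1[O:8][S:2][C@:7](C)(C(=O)C(F)(F)F)[CH2:3]1`. C7 carries a methyl group and a carbonyl group that ends in a trifluoromethyl group, and it is double-bonded to S2. S2 bears the formal positive charge and carries nothing beside C7 and O8. O8 bears the formal negative charge. In the other partner, C4 carries the methylthio group through its sulfur, and C3 is the methylene end of the double bond. Two bonds form, C7-C3 and O8-C4. C7-S2 drops to a single bond, and C3-C4 drops to a single bond. The product as drawn holds a five-membered ring, and its atoms run C4, O8, S2, C7, C3. C4 and C7 are both stereocentres in that product as drawn.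

As drawn, from left to right, this step is a 1,3-dipolar cycloaddition of a sulfine (a thiocarbonyl oxide) to an alkene. This sulfine has two forms, and this step starts from the one with the larger group on carbon across from the oxygen; its barrier and reaction energy count from that form alone.

A drawing of two ends proves nothing about the way between them, so each claim from here on has to come from the calculation. The path runs in one stage. Any number needs its footing: what follows is electronic energy at B3LYP-D3(BJ)/def2-SVP in the gas phase, with each barrier counted from the complex of the two partners, wherever nothing else is named. The bond orders are of Wiberg's kind, in the IAO basis.

Begin with the two pairs of atoms that must bond. How far apart do C7 and C3 stand, and O8 and C4? 3% of the way along the stretch of the path in which the bonds change, the electronic energy at B3LYP-D3(BJ)/def2-SVP in the gas phase lies 8.4 kcal/mol above the complex of the two partners; C7-C3 measures 2.66 Å (bond order 0.07), O8-C4 measures 2.74 Å (0.04).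

C7 and C3 are the pair to watch at the saddle point. Where on the path does that saddle point lie? 42% of the stretch of the path in which the bonds change lies before the transition state. And how far have the forming bonds got there, judged by bond order and not by position? The two forming bonds have made 38% of their change in bond order at the transition state, on average: by that measure (under 40% early, over 60% late) it is early; where it lies on the way, in per cent of the stretch, is another measure. How high does the saddle point stand? The calculation finds a barrier of 16.9 kcal/mol in electronic energy above the complex of the two partners at B3LYP-D3(BJ)/def2-SVP in the gas phase. Beside it stands a barrier of 23.3 kcal/mol in electronic energy above the complex of the two partners at ωB97M-V/def2-TZVP//B3LYP-D3(BJ)/def2-SVP in the gas phase.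

Do C7-C3 and O8-C4 change together, or one after the other? Along the path O8-C4 lags behind C7-C3. At what point does each reach the middle of its change? C7-C3 is half changed at 43% of the stretch of the path in which the bonds change, and O8-C4 is half changed at 65% of that stretch.

O8 is the atom to test once more, with C4 across from it. How far apart do O8 and C4 stand past the saddle point, and C7 and C3? 97% of the way along the stretch of the path in which the bonds change, the electronic energy at B3LYP-D3(BJ)/def2-SVP in the gas phase lies 16.9 kcal/mol below the complex of the two partners; C7-C3 measures 1.56 Å (bond order 0.95), O8-C4 measures 1.62 Å (0.84). From the point at 97% of that stretch the energy has 9.7 kcal/mol yet to fall to the minimum at the product end of the path. In the calculation the step has a -26.6 kcal/mol reaction energy in electronic energy between the minima at the two ends of the path at B3LYP-D3(BJ)/def2-SVP in the gas phase.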